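How far does the barrier of this step shift between two kinds of calculation, and what should I allow for on the next step of its class?

Take the labels in `Fc1cccc([C:1]([CH:4]=[CH2:3])=[N+:9]=[N-:8])c1>>Fc1cccc([C:1]2=[CH:4][CH2:3][N:8]=[N:9]2)c1`: the bond to make is C3-N8, and the bonds to rework are C3-C4, C4-C1 and C1-N9. The step drawn here, read from left to right, is a 1,5-electrocyclisation of a vinyldiazo compound to a 3H-pyrazole.

Start with the reactant. C1 is the diazo carbon. It carries a meta-fluorophenyl ring and a vinyl group, and it is drawn with a double bond to N9, which has a double bond to the terminal N8. As drawn, N9 has the formal positive charge and N8 the formal negative charge. The vinyl group consists of C4, which has one hydrogen and is attached to C1, and C3, its methylene end, which has a double bond to C4. Now count along the chain from one end: C3, C4, C1, N9, N8. That makes five atoms, and its two ends, C3 and N8, are unbonded in the reactant.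

Closing C3-N8 joins those two ends. In the same step, C3-C4 and C1-N9 drop to single bonds and C4-C1 rises to a double bond. No atom loses a neighbour and no hydrogen moves: C3 has two on both sides of the arrow, and C4 has one. The aryl ring and its fluorine keep all their bonds as drawn. What is new in the product is a five-membered ring of C1, C4, C3, N8 and N9. It has a double bond between the two nitrogens, a ring methylene at C3 bonded to N8, and the aryl ring on C1. The formal charges of the diazo group are gone.

Barriers from the reactant at its lowest located minimum, in electronic energy, in the gas phase, on geometries optimised at B3LYP-D3(BJ)/def2-SVP. 27.8 kcal/mol at M06-2X/def2-TZVP, 24.8 kcal/mol at ωB97M-V/def2-TZVP: this step's barrier moves by -3.0 kcal/mol between the two. For that change the class's median is -3.4 kcal/mol over 54 steps computed alike; eight of ten lie between -3.8 kcal/mol and -3.0 kcal/mol; this step lies at the upper edge of that span. Add the class's median to a barrier at M06-2X/def2-TZVP: in eight of ten or more of these steps the sum lay within 0.4 kcal/mol of the barrier at ωB97M-V/def2-TZVP; on a next step of the class allow for as much. This step's own sum, 24.4 kcal/mol, misses its barrier at ωB97M-V/def2-TZVP by 0.4 kcal/mol: within the allowance.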